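`C[C@H:4]1[C:7](=[O:1])[CH2:6][CH:9]=[C:8]1c1ccccc1F>>C/[CH:4]=[C:8](\c1ccccc1F)[CH:9]=[CH2:6].[C-:7]#[O+:1]`

`C[C@@H:4]1[C:7](=[O:1])[CH2:6][CH:9]=[C:8]1C(=O)C(F)(F)F>>C/[CH:4]=[C:8](\C(=O)C(F)(F)F)[CH:9]=[CH2:6].[C-:7]#[O+:1]`

Each of the two reactions drawn here, read from left to right, is a cheletropic loss of carbon monoxide from a cyclic ketone to a diene.

The two structures differ in the group on C8: a fluorinated benzene ring in the 2-fluorophenyl member, an acyl group in the trifluoroacetyl member. In the 2-fluorophenyl member, a ring carbon is bonded to C8, and the fluorine stands on the neighbouring ring carbon. In the trifluoroacetyl member, C8 carries a carbonyl carbon, which in turn bears a trifluoromethyl group. Each reactant is a cyclic ketone with a five-membered ring. Around that ring stand the carbonyl carbon C7 with its oxygen O1; C4, which carries a methyl group; C8 and C9, joined by the ring double bond; and the methylene carbon C6, bonded to C7. In both members, C4-C7 and C6-C7 break. C4-C8 rises to a double bond, C8-C9 drops to a single bond, C9-C6 rises to a double bond, and C7-O1 rises to a triple bond. The changed group thus stands on C8, next to C4, the atom that loses its bond to C7. The products are carbon monoxide, made up of C7 and O1, and an open-chain diene that carries the methyl group on C4 and the changed group on C8, with C6 as its methylene end.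

The barriers are told at B3LYP-D3(BJ)/def2-SVP, in the gas phase, all of them; both members' barriers are counted from the reactant at its lowest located minimum; a gap is called only where it is larger than 1.0 kcal/mol; no structure is optimised anew for the other kind of energy: geometries and harmonic frequencies are those of B3LYP-D3(BJ)/def2-SVP; 298.15 K and 1 atm, ideal gas, are the conditions of the free energies.

In electronic energy the calculation gives 52.9 kcal/mol for the 2-fluorophenyl member and 51.5 kcal/mol for the trifluoroacetyl member: the two lie 1.4 kcal/mol apart, and the trifluoroacetyl member has the lower barrier.

The barriers in free energy are 49.9 kcal/mol for the 2-fluorophenyl member and 48.7 kcal/mol for the trifluoroacetyl member; between the two lies a gap of 1.2 kcal/mol, the trifluoroacetyl member being the lower.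

The 2-fluorophenyl member's barrier moves by -3.0 kcal/mol from electronic energy to free energy, the trifluoroacetyl member's by -2.8 kcal/mol; with its sign, as the trifluoroacetyl member's barrier less the 2-fluorophenyl member's, the gap reads -1.4 kcal/mol and then -1.2 kcal/mol: a move of 0.2 kcal/mol.

For the 320 pairs counted in this class, which 264 reactions make up, barriers move by 3.0 kcal/mol in the median, gaps by 0.3 kcal/mol, each taken without its sign; in eight of ten pairs the gap moves by 0.8 kcal/mol at most; of the 131 pairs whose gap is called in electronic energy, the order is kept in free energy by 111, turned round by none and too close to call for 20; this pair is among those counted.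

Should a further pair of this class come up, what the gap is in electronic energy serves as the estimate in free energy, and 0.8 kcal/mol is what eight of ten keep within; a single barrier is another matter: its median move, 3.0 kcal/mol, is at least twice the gap's, 0.3 kcal/mol; the 0.8 kcal/mol comes from the spread of the gaps' moves and holds nothing of the error of the harmonic treatment.

This pair's gap moves by 0.2 kcal/mol, within the 0.8 kcal/mol that eight of ten keep; the trifluoroacetyl member has the lower barrier in electronic energy and in free energy alike: the order holds.

How often such an estimate holds was counted on some computed cases of the class; for further cases it may hold less often.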